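In `COc1cccc(/[CH:4]=[CH:1]\[CH2:2][SiH3:7])c1>>COc1cccc([C@@H:4]([CH:1]=[CH2:2])[SiH3:7])c1`, what does it take to make the bond Si7-C4 and break the bond Si7-C2, and how high is the barrier?

The step drawn here, read from left to right, is a 1,3-silyl shift of an allylsilane. Start with those two bonds. Si7-C4 forms and Si7-C2 breaks, so the silicon atom Si7 leaves C2 and ends up on C4. These two carbons are not neighbours: C1 stands between them, bonded to each. Two other bonds change their order. C1-C4 is the double bond of the reactant, and it drops to a single bond. C2-C1 is a single bond in the reactant, and it rises to a double bond.

Now look at what each reacting atom carries in the reactant. C4 bears one hydrogen and the benzene ring, C1 bears one hydrogen, and C2 is a methylene carbon with two hydrogens, bonded to Si7. Si7 bears three hydrogens and has C2 as its only carbon neighbour. Across C1-C4, the benzene ring and C2 are drawn cis. The ring has a second substituent, a methoxy group, meta to the ring carbon that carries C4. That group and the ring bonds stay as drawn on both sides of the arrow.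

New in the product are the bond Si7-C4 and the double bond C2-C1. C4 now bears the ring, one hydrogen, Si7 and C1, and it is drawn as a stereocentre of one definite configuration, while C2 is a terminal methylene end. Each hydrogen stays on its own atom on both sides of the arrow.

Barriers from the reactant at its lowest located minimum, in electronic energy, in the gas phase, on geometries optimised at B3LYP-D3(BJ)/def2-SVP. The barrier of this step: 48.9 kcal/mol at B3LYP-D3(BJ)/def2-SVP; 48.8 kcal/mol at ωB97M-V/def2-TZVP; the move, -0.1 kcal/mol. Eight of ten of the 135 steps of its class computed alike show a move between -2.7 kcal/mol and 0.0 kcal/mol, with a median of -1.4 kcal/mol: this step lies inside that span. What to allow for on a next step of this class computed alike: 1.4 kcal/mol around the barrier at B3LYP-D3(BJ)/def2-SVP with the class's median added, as in eight of ten or more of these steps. For this step the sum is 47.5 kcal/mol and the barrier at ωB97M-V/def2-TZVP 48.8 kcal/mol: 1.3 kcal/mol apart, within the allowance; taken as it is, the barrier at B3LYP-D3(BJ)/def2-SVP misses that at ωB97M-V/def2-TZVP by 0.1 kcal/mol; this step is one of the 135 steps counted.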